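A: Every bond stays in place across this step, and the start and the end carry one drawing; a single ring swings about its axis and comes to rest again.

B: Both energies and geometries were produced by the neural network potential OrbMol v2.

A: Then take the drawings in turn. Here is `c1(c[cH:3][c:5](-[c:2]2[c:6](n(-c3ccc(O)cc3)c([n:7]2)-c2ccc(O)cc2)-[c:8]2ccccc2)[c:4](c1)[Cl:1])O`, molecule A. Its centre is a five-membered ring with two nitrogens, and four aryl rings sit around it. Two of them are hydroxyphenyl rings, a plain phenyl ring sits on C6, and C2 carries a chlorinated phenol through the moving bond C5-C2.

B: Of the four atoms beside the axis of molecule A, C4 bears a chlorine, C3 bears a hydrogen, C6 bears an aryl ring and N7 is bare. In the flat form of molecule A C4 lines up with N7, and C3 with C6.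

A: At the transition state the twist about C5-C2 of molecule A comes to 3°; it is about 60° before the turn and about 75° after the turn. A turn about C6-C8 of molecule A comes with the motion. At the saddle point, where C4 of molecule A meets N7, Cl1···N7 is down to 2.91 Å.

B: Next is `c1cc(/N=c2\[n:9][c:10](-[c:11]3[cH:15]cc(Cl)c[c:14]3Cl)[n:12]([CH3:16])s2)ccc1Br`, molecule B. A dichlorophenyl ring hangs from C10 of a five-membered ring that holds a sulfur, N9 and N12. The carbon between the sulfur and N9 carries an imine nitrogen leading to a bromophenyl ring.

A: Around C10-C11 of molecule B, N9 is bare, N12 bears a methyl group, C15 bears a hydrogen and C14 bears a chlorine. In the flat form of molecule B N12 lines up with C15, and N9 with C14.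

B: The angle between the two ring planes of molecule B reads 1° in the transition state, against about 65° before the turn and about 65° after the turn. At the saddle point, where N12 of molecule B meets C15, H16···H15 is down to 2.01 Å.

A: The third is `FC(c1cccc(c1)Nc1nnc(s1)-c1c(=O)c[c:20]([n:19]([n:17]1)-[c:18]1[c:23](cc(Cl)c(Cl)[cH:24]1)Cl)[CH3:22])(F)F`, molecule C. A six-membered ring with the adjacent nitrogens N17 and N19 bears a ketone oxygen, and N19 holds a trichlorophenyl ring through N19-C18. Beside N17, a ring carbon carries a five-membered ring of sulfur and two nitrogens, and that ring leads through an amino link to a phenyl ring with a trifluoromethyl group.

B: Here the moving bond starts from a ring nitrogen, where molecules A and B turn about a carbon-carbon bond. Of the four atoms beside the axis of molecule C, C23 bears a chlorine, C24 bears a hydrogen, C20 bears a methyl group and N17 is bare. Going through the plane brings C20 of molecule C past C24 and N17 past C23.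

A: Before the turn the angle between the two ring planes of molecule C is about 80°, at the transition state 2°, after the turn about 80°. Each shows a biaryl-type turn through the plane. On the edge where C20 of molecule C faces C24, the closest contact at the transition state is H22···H24 at 1.87 Å.

B: The potential approximates ωB97M-V with def2-TZVPD. How do the three barriers rank?

A: The scale is gas-phase electronic energy, from the first minimum. The calculation finds a 6.0 kcal/mol barrier for molecule A and a 12.3 kcal/mol barrier for molecule B.

B: The third entry is a barrier of 20.8 kcal/mol for molecule C. One starting conformer of each molecule was followed. The end of molecule A lies 1.4 kcal/mol above the start.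

A: One saddle point was located in each molecule, and more may exist. The end minus the start of molecule B comes to 0.3 kcal/mol, and the two count as level.

B: From the lowest barrier to the highest the order is molecule A, molecule B, molecule C. The end minus the start of molecule C is 0.0 kcal/mol, too little to call one the lower.

A: The molecules differ in more than the groups next to the axis.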